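`F[C:6]([CH:8]=[CH2:7])=[CH2:2].CC[CH:9]=[S:4]`

Both reactions start from the same diene, `[CH2:7]=[CH:8][C:6](=[CH2:2])F`, with fluorine on C6. Both partners carry a carbon-sulfur double bond, C9-S4. I write out the first case: `F[C:6]([CH:8]=[CH2:7])=[CH2:2].CC[CH:9]=[S:4]>>CC[C@H:9]1[CH2:2][C:6](F)=[CH:8][CH2:7][S:4]1`. Two bonds form, C2-C9 and C7-S4, and a ring of six closes. C9-S4 drops to a single bond. C2-C6 and C8-C7 drop to single bonds as well. C6-C8 rises to a double bond. The second case is drawn with the same bond changes.

Now the one difference. The molecule `CC[CH:9]=[S:4]` has an ethyl group on C9. The molecule `[S:4]=[CH:9]c1ncco1` has an oxazol-2-yl group on C9. C9 gains a bond in this step. The change sits right on a reacting atom. What does it do to the barrier? What happens at C2-C9, the new bond at that atom? What happens at C7-S4?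

I need energies now. What follows is electronic energy at ωB97M-V/def2-TZVP on geometries from B3LYP-D3(BJ)/def2-SVP in the gas phase, with each barrier counted from the separated molecules, wherever nothing else is named. In the calculation, from the ethyl member to the oxazol-2-yl member the barrier in electronic energy above the separated molecules at ωB97M-V/def2-TZVP//B3LYP-D3(BJ)/def2-SVP in the gas phase goes down by 1.9 kcal/mol, from 9.9 kcal/mol to 8.0 kcal/mol.

Next, the two transition states. In each, the reacting atoms form a ring of six atoms, and the shape is endo. For how far the bonds have come, the bond orders are of Wiberg's kind, in the IAO basis, at B3LYP-D3(BJ)/def2-SVP. I start with C2-C9, then take C7-S4. The ethyl member shows C2-C9 at 2.24 Å and C7-S4 at 2.65 Å at the transition state of the ethyl member. The oxazol-2-yl member shows C2-C9 at 2.26 Å and C7-S4 at 2.51 Å at the transition state of the oxazol-2-yl member. Set side by side, the two members are about the same in the C2-C9 distance and the mean share of their change in bond order that the two forming bonds have made, all at the transition state. That is the finding for C2-C9, and I leave it there.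

Now the other new bond, at the sulfur joined to C9. For this bond, C7-S4 at the transition state of the oxazol-2-yl member, 2.51 Å, is shorter than that bond at the transition state of the ethyl member, 2.65 Å. How evenly do the two new bonds change? The synchronicity at the transition state of the ethyl member, 0.85, is smaller than that at the transition state of the oxazol-2-yl member, 1.00. C2-C9 and C7-S4 are about equally far along at the transition state of the oxazol-2-yl member. Where on the path do these saddle points sit? In the calculation, the transition state is early in both members.

I move on to where each step ends. The products are `CC[C@H]1CC(F)=CCS1` and `FC1=CCS[C@H](c2ncco2)C1`. Computed for these two, the reaction energy in electronic energy between the separate, relaxed molecules of the two sides at ωB97M-V/def2-TZVP//B3LYP-D3(BJ)/def2-SVP in the gas phase for the ethyl member, -43.8 kcal/mol, and that for the oxazol-2-yl member, -43.7 kcal/mol, are about the same.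

One question remains. Does the C7-S4 distance at the transition state go along with the barrier here?

In this pair the lower barrier in electronic energy above the separated molecules at ωB97M-V/def2-TZVP//B3LYP-D3(BJ)/def2-SVP in the gas phase goes with the shorter C7-S4 distance at the transition state.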